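The question is to follow the reaction `COC(=O)[C:6]#[N+:7][N-:5]C.COC(=O)OC[C:8]#[CH:2]>>COC(=O)OC[c:8]1[c:6](C(=O)OC)[n:7][n:5](C)[cH:2]1` along its path, from the structures to the position of the transition state, the height of the barrier and the energy of the whole step.

Two bonds have to be made, C6-C8 and N5-C2, and none has to be broken: every atom of both reactants stays in the product. The reactant `C[N-:5][N+:7]#[C:6]C(=O)OC` carries C6, N7 and N5 in a row. C6 bears the ester group and is triply bonded to N7, which has the formal plus charge, while N5 bears the methyl group and the formal minus charge. The reactant `[CH:2]#[C:8]COC(=O)OC` has C2 as the terminal alkyne carbon, with its hydrogen, and C8 as the inner alkyne carbon, joined to the methylene group that carries the methyl carbonate. C6-C8 joins the ester-bearing carbon to the inner alkyne carbon, and N5-C2 joins the methylated nitrogen to the terminal one. The two new bonds close a ring of five atoms as drawn: C8, C6, N7, N5 and C2. This ring bears the ester group on C6, the methyl group on N5, the hydrogen on C2 and the methylene arm on C8. Both formal charges are gone in the product, and C6-N7 and C8-C2, triple bonds in the reactants, stand as ring bonds there.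

As drawn, from left to right, this step is a 1,3-dipolar cycloaddition of a nitrile imine to an alkyne.

In the calculation, the level is B3LYP-D3(BJ)/def2-SVP in the gas phase and the energies are given in electronic energy, unless something else is named; a barrier is counted from the complex of the two partners. Charges are IAO charges and bond orders are Wiberg bond orders in the IAO basis. The path runs in one stage.

The atoms to look at now are C6 with C8 and N5 with C2. At 1% of the stretch of the path in which the bonds change the electronic energy at B3LYP-D3(BJ)/def2-SVP in the gas phase is 6.6 kcal/mol above the complex of the two partners, with C6-C8 at 2.64 Å (bond order 0.07), N5-C2 at 2.62 Å (0.07).

Where does the transition state lie? The transition state lies at 22% of the stretch of the path in which the bonds change.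

How high is the barrier? The calculation gives a barrier in electronic energy above the complex of the two partners at B3LYP-D3(BJ)/def2-SVP in the gas phase that comes to 9.0 kcal/mol. Beside it stands a barrier in electronic energy above the complex of the two partners at ωB97M-V/def2-TZVP//B3LYP-D3(BJ)/def2-SVP in the gas phase that comes to 10.7 kcal/mol.

How far have the bond changes come at the transition state? Judged by how far the bond changes have come at the transition state, 15% on average (under 40% early, over 60% late), the transition state is early; the per cent of the stretch says where it lies on the way, which is another measure.

The bonds to read once more are C6-C8 and N5-C2. At 26% of the stretch of the path in which the bonds change the electronic energy at B3LYP-D3(BJ)/def2-SVP in the gas phase is 8.9 kcal/mol above the complex of the two partners, with C6-C8 at 2.33 Å (bond order 0.24), N5-C2 at 2.38 Å (0.21).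

The point at 26% of that stretch is not the path's end: its energy stands 119.2 kcal/mol above the minimum at the product end of the path. The step has a reaction energy in electronic energy between the minima at the two ends of the path at B3LYP-D3(BJ)/def2-SVP in the gas phase that comes to -110.3 kcal/mol.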